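Let me read the drawing: `O=[C:3]1[CH:5]=[CH:4][C@:9]1(F)C(F)F>>O=[C:3]=[CH:5]/[CH:4]=[C:9](\F)C(F)F`. I take the groups on the reacting atoms one by one. C9 carries a fluorine and a difluoromethyl group. C3 carries the carbonyl oxygen. C4 and C5 each carry one hydrogen, and they share a double bond. The reactant has a four-membered ring. Its members are C3, C5, C4 and C9. C3 and C9 are neighbours in that ring.

Now the right side. The ring is gone. C3-C9 breaks. That is the one bond that breaks, and no bond forms between atoms that were apart. C3-C5 rises to a double bond, which gives C3 two double bonds, one to oxygen and one to C5. C4-C9 rises to a double bond. C5-C4 drops to a single bond. C9 keeps its fluorine and its difluoromethyl group. I commit to that bookkeeping and name the step. The step drawn here, read from left to right, is an electrocyclic ring opening of a cyclobutenone to a vinylketene.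

What should happen on the way? I start with the forecaster's reading of the structures alone. The forecaster reasoned that no atom would transfer and that no intermediate would be plausible. The path should then run in a single stage through one transition state.

Next comes the height of the barrier. The forecaster reasoned that the drawn double bond geometry places the fluorine on the C5 side. The forecaster inferred that the fluorine would turn inward toward the breaking ring. The difluoromethyl group would then turn outward. A fluorine rich in lone pairs should prefer the outward turn. Inward turning would push its filled orbitals into the developing delocalized system, and that should cost a repulsive interaction. The forecaster judged this the disfavoured sense of turning. The barrier should therefore lie noticeably above that of the unsubstituted parent. The difluoromethyl group should be roughly neutral electronically. The forecaster added a penalty for the inward fluorine to the parent barrier to reach its figure.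

Then the position of the transition state. The forecaster pictured C3-C9 stretched and the substituents partly turned at that point. The ketene geometry and the planar diene would not yet be reached. The transition state should therefore be central.

Now I go to the calculation and walk the path from the reactant end. Unless something else is named, an energy here is an electronic energy at B3LYP-D3(BJ)/def2-SVP in the gas phase, and a barrier is counted from the minimum at the reactant end of the path. One more convention: the charges are IAO charges and the bond orders are of Wiberg's kind, in the IAO basis.

How many stages are there? The blind forecast that the path would run in one stage holds: the path has a single stage.

I fix my eye on C3-C9, the bond that breaks. What does it look like at a point near the start of the stretch? At 5% of the stretch of the path in which the bonds change the electronic energy at B3LYP-D3(BJ)/def2-SVP in the gas phase is 9.6 kcal/mol above the minimum at the reactant end of the path, with C3-C9 at 1.69 Å (bond order 0.82).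

I note the length and the bond order and move on. Next I ask where on the path C3-C9 stands in its change. C3-C9 is half changed at 61% of the stretch of the path in which the bonds change.

Now the top. Where is it? The transition state lies at 67% of that stretch.

How high is it? The climb comes out as a barrier in electronic energy above the minimum at the reactant end of the path at B3LYP-D3(BJ)/def2-SVP in the gas phase that comes to 33.4 kcal/mol. Beside it the calculation sets a barrier in electronic energy above the minimum at the reactant end of the path at ωB97M-V/def2-TZVP//B3LYP-D3(BJ)/def2-SVP in the gas phase that comes to 36.9 kcal/mol. The blind forecast of 34.0 kcal/mol for the barrier in electronic energy above the minimum at the reactant end of the path at B3LYP-D3(BJ)/def2-SVP in the gas phase came out 0.6 kcal/mol too high, which counts as a hit. As for where the saddle point sits, the blind forecast that the transition state would be central does not hold: judged by how far the bond changes have come, the transition state is late.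

Then I look at C3-C9 again, down the other side of the top. At 95% of the stretch of the path in which the bonds change the electronic energy at B3LYP-D3(BJ)/def2-SVP in the gas phase is 23.1 kcal/mol above the minimum at the reactant end of the path, with C3-C9 at 2.40 Å (bond order 0.12). At 95% of that stretch the path is not yet at its end: the energy there lies 31.5 kcal/mol above the minimum at the product end of the path. The whole step has a -8.4 kcal/mol reaction energy in electronic energy between the minima at the two ends of the path at B3LYP-D3(BJ)/def2-SVP in the gas phase.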